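Start with the groups on and next to the reacting atoms, as the drawing gives them: `Clc1ccc([C:8]([CH:7]=[C:10]=[O:3])=[O:5])cc1.CO[C:1]#[CH:4]>>CO[c:1]1[o:5][c:8](-c2ccc(Cl)cc2)[cH:7][c:10](=[O:3])[cH:4]1`. The step drawn here, read from left to right, is a [4+2] cycloaddition of an alpha-oxoketene with an alkyne to a 4H-pyran-4-one.

What sits where in the ketene, `[O:3]=[C:10]=[CH:7][C:8](=[O:5])c1ccc(Cl)cc1`? C8 carries the para-chlorophenyl group and is doubly bonded to O5. Next to it stands C7, which bears one hydrogen and is doubly bonded to C10. C10 bears no hydrogen and is doubly bonded to O3. And in the alkyne, `[CH:4]#[C:1]OC`? C1 bears the methoxy group, C4 bears one hydrogen, and a triple bond joins the two. Neither molecule carries a formal charge.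

Which atoms meet? Read the labels across the arrow. The chain O5, C8, C7, C10 is four atoms long, and its two ends take up the two alkyne carbons. The new bond O5-C1 ties the oxygen to the carbon with the methoxy group, and the new bond C10-C4 ties the ketene carbon to the carbon with the hydrogen. Two bonds form and none breaks. Inside the chain, O5-C8 drops to a single bond, C8-C7 rises to a double bond, and C7-C10 drops to a single bond. C1-C4, a triple bond on the left, is a double bond on the right.

What is new in `CO[c:1]1[cH:4][c:10](=[O:3])[cH:7][c:8](-c2ccc(Cl)cc2)[o:5]1`? It has a six-membered ring with one oxygen in it. C1 now bears O5 and the methoxy group, C4 bears C10 and its hydrogen, and C10 stands in the ring as a carbonyl carbon with O3.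

Both barriers are electronic energies in the gas phase, counted from the separated molecules, on geometries from B3LYP-D3(BJ)/def2-SVP. Between B3LYP/def2-SVP and B3LYP-D3(BJ)/def2-SVP this step's barrier moves by -5.5 kcal/mol: from 8.2 kcal/mol to 2.7 kcal/mol. That move has a median of -6.0 kcal/mol in its class (127 steps computed alike) and runs from -6.9 kcal/mol to -5.2 kcal/mol in eight of ten: this step lies inside that span. The barrier at B3LYP/def2-SVP with the class's median added came within 0.9 kcal/mol of the barrier at B3LYP-D3(BJ)/def2-SVP in eight of ten or more of these steps: allow for as much on a next step of the class. For this step the sum is 2.2 kcal/mol and the barrier at B3LYP-D3(BJ)/def2-SVP 2.7 kcal/mol: 0.5 kcal/mol apart, within the allowance; without the median added the miss is 5.5 kcal/mol; this step is itself among the 127 steps counted.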